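`Br/[CH:1]=[CH:5]/[CH:6]=[CH2:3].CCC(=O)/[CH:9]=[CH:2]\C`

Start with what the drawing alone can tell. One partner is a four-carbon chain with two double bonds: bromine sits on C1 at one end, and the other end, C3, carries hydrogens and nothing else. In the second partner a propanoyl group is bonded to C9 through its carbonyl carbon, and a methyl group is bonded to the neighbouring C2. The step as drawn is `Br/[CH:1]=[CH:5]/[CH:6]=[CH2:3].CCC(=O)/[CH:9]=[CH:2]\C>>CCC(=O)[C@H:9]1[CH2:3][CH:6]=[CH:5][C@H:1](Br)[C@H:2]1C`.

As drawn, from left to right, this step is a Diels-Alder reaction.

What must change? C3-C9 forms and C1-C2 forms, and a six-membered ring closes through C9, C3, C6, C5, C1 and C2. Along with them, C3-C6 drops to a single bond, C5-C1 drops to a single bond, C9-C2 drops to a single bond, and C6-C5 rises to a double bond. The saddle point in question is the exo one.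

How high is its barrier? A sceptic asks something else before accepting any figure: counted from where, in which kind of energy, and by which method? Here the level is ωB97M-V/def2-TZVP//B3LYP-D3(BJ)/def2-SVP in the gas phase, energies are told in electronic energy and a barrier is measured from the separated molecules, save where something else is named. On that footing the calculation gives a 20.5 kcal/mol barrier at ωB97M-V/def2-TZVP//B3LYP-D3(BJ)/def2-SVP in the gas phase, in electronic energy, above the separated molecules.

Is that starting point the one to use? The two partners also form a complex, and this minimum at the reactant end of the path is a starting point of its own. Counted from it, the same saddle point has a 22.3 kcal/mol barrier at ωB97M-V/def2-TZVP//B3LYP-D3(BJ)/def2-SVP in the gas phase, in electronic energy, above the complex of the two partners.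

The geometries come from another method, so the same question can be put there: how far apart do the two zeros lie?

Counted from the complex of the two partners the barrier in electronic energy at B3LYP-D3(BJ)/def2-SVP in the gas phase is 3.7 kcal/mol higher than counted from the separated molecules. Keep basis-set superposition in mind: with a double-zeta basis, partners that sit close use each other's basis functions, so the complex and the saddle point both come out a few kcal/mol too low relative to the separated molecules.

The method still has to be examined. Keep the structures fixed and ask what each method makes of them. Level after level on the same structures (the saddle point and the minima on both sides, from B3LYP-D3(BJ)/def2-SVP), the barrier in electronic energy above the separated molecules in the gas phase reads 14.9 kcal/mol at B3LYP-D3(BJ)/def2-SVP, 26.4 kcal/mol at B3LYP/6-31G(d), 16.9 kcal/mol at M06-2X/6-31G(d), 19.5 kcal/mol at ωB97X-D/def2-SVP and 20.5 kcal/mol at ωB97M-V/def2-TZVP.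

How large is each step away from the method that produced the geometries? Taking the methods one at a time, set against B3LYP-D3(BJ)/def2-SVP, B3LYP/6-31G(d)//B3LYP-D3(BJ)/def2-SVP raises the barrier, counted from the separated molecules, by 11.5 kcal/mol; both barriers are in electronic energy in the gas phase. Next, set against B3LYP-D3(BJ)/def2-SVP, M06-2X/6-31G(d)//B3LYP-D3(BJ)/def2-SVP raises the barrier, counted from the separated molecules, by 2.0 kcal/mol; both barriers are in electronic energy in the gas phase. And finally, set against B3LYP-D3(BJ)/def2-SVP, ωB97X-D/def2-SVP//B3LYP-D3(BJ)/def2-SVP raises the barrier, counted from the separated molecules, by 4.6 kcal/mol; both barriers are in electronic energy in the gas phase.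

One thing remains to be known: where does the step lead once the ring has closed?

The step ends with a reaction energy of -45.7 kcal/mol at ωB97M-V/def2-TZVP//B3LYP-D3(BJ)/def2-SVP in the gas phase, in electronic energy, between the minima at the two ends of the path. The path also shows a reaction energy of -41.5 kcal/mol at B3LYP-D3(BJ)/def2-SVP in the gas phase, in electronic energy, between the minima at the two ends of the path.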